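`Fc1ccc([C:3]#[N+:4][O-:7])cc1.Br[C:5]#[CH:8]>>Fc1ccc(-[c:3]2[n:4][o:7][cH:8][c:5]2Br)cc1`

`Fc1ccc([C:3]#[N+:4][O-:7])cc1.C1CC1[C:5]#[CH:8]>>Fc1ccc(-[c:3]2[n:4][o:7][cH:8][c:5]2C2CC2)cc1`

Read from left to right, both reactions drawn here are of one class: each is a 1,3-dipolar cycloaddition of a nitrile oxide to an alkyne.

Both the bromo member and the cyclopropyl member start from the same nitrile oxide: a benzene ring with fluorine on one carbon and, on the carbon opposite, the chain of C3, N4 and O7. C3 is triple-bonded to N4, N4 carries the formal plus charge and O7 the formal minus charge. The partner in each case is an alkyne with a triple bond between C5 and C8, and C8 carries a hydrogen.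

The same two bonds form in both members: C3-C5 and O7-C8. No bond breaks as drawn. C3-N4 and C5-C8, drawn as triple bonds in the reactants, are ring bonds in the product. Going round the new ring from C3, you pass N4, O7, C8 and C5 and come back to C3, a ring of five atoms. The fluorinated benzene ring stays on C3 from start to finish.

One group is changed, the one on C5. In the bromo member it is a bromine atom; in the cyclopropyl member it is a ring of three carbons, joined to C5 through one of them. Either way, the group stands directly on an atom that gains a bond. Each product is an isoxazole, `Fc1ccc(-[c:3]2[n:4][o:7][cH:8][c:5]2Br)cc1` for the bromo member and `Fc1ccc(-[c:3]2[n:4][o:7][cH:8][c:5]2C2CC2)cc1` for the cyclopropyl member, with the changed group on C5, next to the fluorinated benzene ring on C3, and the hydrogen on C8, next to O7.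

Each structure is optimised at B3LYP-D3(BJ)/def2-SVP, and the harmonic frequencies are computed on it at the same level; a barrier means, for both members, the height above the separated molecules; gaps of 1.0 kcal/mol or less are left uncalled; all barriers here come from one level, B3LYP-D3(BJ)/def2-SVP, in the gas phase; the free energies are for 298.15 K, each molecule taken as an ideal gas at 1 atm; from two separated molecules a barrier in free energy also counts the free motion that is lost when the two move as one at the saddle point, which the electronic energy leaves out.

The bromo member comes to a barrier of 11.2 kcal/mol in electronic energy, the cyclopropyl member to one of 11.8 kcal/mol: the two lie 0.6 kcal/mol apart, too close to call.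

In free energy the barrier is 21.9 kcal/mol for the bromo member and 24.3 kcal/mol for the cyclopropyl member, a gap of 2.4 kcal/mol with the bromo member as the lower.

From electronic energy to free energy the bromo member's barrier moves by +10.7 kcal/mol and the cyclopropyl member's by +12.5 kcal/mol; the gap, the cyclopropyl member's barrier less the bromo member's, goes from +0.6 kcal/mol to +2.4 kcal/mol: a move of 1.8 kcal/mol.

Across 101 counted pairs of 82 reactions in this class, a single barrier moves by a median of 12.2 kcal/mol, the gap of a pair by a median of 0.7 kcal/mol, signs left aside; eight of ten gaps stay within 1.2 kcal/mol; 51 of the pairs have a gap that is called in electronic energy: in free energy the order is kept in 39 of these, turned round in none and too close to call in 12; this pair is among those counted.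

Should a further pair of this class come up, carry the gap over from electronic energy to free energy unchanged and allow 1.2 kcal/mol, which covers eight cases of ten; a single barrier is another matter: its median move, 12.2 kcal/mol, is at least twice the gap's, 0.7 kcal/mol; these numbers are on the change of the kind of energy alone, not on how true the harmonic treatment is.

This pair's own move of the gap, 1.8 kcal/mol, lies beyond the 1.2 kcal/mol that covers eight cases of ten; too close to call in electronic energy, the pair's order is called in free energy: the bromo member has the lower barrier.

How often such an estimate holds was counted on some computed cases of the class; for further cases it may hold less often.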